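State how high the barrier is for the step `CC(C)C[C:5]1=[C:1](Cl)[CH2:7][O:2][C:3](=O)[CH2:4]1>>CC(C)C[C:5]([C:1](Cl)=[CH2:7])=[CH2:4].O=[C:3]=[O:2]`, and how far that number differs from one level of theory to the next.

C4-C3 and C7-O2 break. C4-C5 rises to a double bond, C1-C7 rises to a double bond and O2-C3 rises to a double bond, while C5-C1 drops to a single bond. The ring of `CC(C)C[C:5]1=[C:1](Cl)[CH2:7][O:2][C:3](=O)[CH2:4]1` has six atoms: C5, C1, C7, O2, C3 and C4. C3 leaves with O2 and its carbonyl oxygen as `O=C=O`. C7, C1, C5 and C4 remain as the chain of the diene `[CH2:7]=[C:1](Cl)[C:5](=[CH2:4])CC(C)C`, with the chlorine on C1 and the isobutyl group on C5. The step drawn here, read from left to right, is a retro-hetero-Diels-Alder loss of carbon dioxide from a 3,6-dihydro-2-pyranone to a diene.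

How high does the saddle point of this step lie, and what does each further level make of that height? The saddle point and the minima on both sides were optimised at B3LYP-D3(BJ)/def2-SVP, and every other level is a single point on those geometries. What follows is electronic energy at B3LYP-D3(BJ)/def2-SVP in the gas phase wherever nothing else is named, with each barrier counted from the reactant at its lowest located minimum.

Five single points stand beside the geometry's own level, taken one functional after another and one basis set after another. The first two share one basis set. In electronic energy in the gas phase, the change from B3LYP-D3(BJ)/def2-SVP to B3LYP/6-31G(d)//B3LYP-D3(BJ)/def2-SVP moves the barrier, counted from the reactant at its lowest located minimum, by 0.6 kcal/mol, which counts as about the same. In electronic energy in the gas phase, the change from B3LYP-D3(BJ)/def2-SVP to B3LYP-D3(BJ)/6-31G(d)//B3LYP-D3(BJ)/def2-SVP lowers the barrier, counted from the reactant at its lowest located minimum, by 1.2 kcal/mol. The next two share one functional and differ in basis set. In electronic energy in the gas phase, the change from B3LYP-D3(BJ)/def2-SVP to M06-2X/6-311+G(d,p)//B3LYP-D3(BJ)/def2-SVP raises the barrier, counted from the reactant at its lowest located minimum, by 5.6 kcal/mol. In electronic energy in the gas phase, the change from B3LYP-D3(BJ)/def2-SVP to M06-2X/def2-TZVP//B3LYP-D3(BJ)/def2-SVP raises the barrier, counted from the reactant at its lowest located minimum, by 6.8 kcal/mol. The remaining level carries a functional of its own. In electronic energy in the gas phase, the change from B3LYP-D3(BJ)/def2-SVP to ωB97X-D/def2-TZVP//B3LYP-D3(BJ)/def2-SVP raises the barrier, counted from the reactant at its lowest located minimum, by 4.3 kcal/mol.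

What, then, is the barrier itself at each level? On the geometries optimised at B3LYP-D3(BJ)/def2-SVP, the saddle point's and those of the minima on both sides, the barrier in electronic energy above the reactant at its lowest located minimum in the gas phase comes to 41.3 kcal/mol at B3LYP-D3(BJ)/def2-SVP, 40.7 kcal/mol at B3LYP/6-31G(d), 40.0 kcal/mol at B3LYP-D3(BJ)/6-31G(d), 46.9 kcal/mol at M06-2X/6-311+G(d,p), 48.1 kcal/mol at M06-2X/def2-TZVP and 45.6 kcal/mol at ωB97X-D/def2-TZVP.

What separates the two sides of the step, `CC(C)CC1=C(Cl)COC(=O)C1` on the left and the diene with carbon dioxide on the right? The geometry's own level gives a reaction energy of 4.9 kcal/mol in electronic energy between the separate, relaxed molecules of the two sides at B3LYP-D3(BJ)/def2-SVP in the gas phase. The two single points on one basis set give a reaction energy of 0.9 kcal/mol in electronic energy between the separate, relaxed molecules of the two sides at B3LYP/6-31G(d)//B3LYP-D3(BJ)/def2-SVP in the gas phase and a reaction energy of 5.2 kcal/mol in electronic energy between the separate, relaxed molecules of the two sides at B3LYP-D3(BJ)/6-31G(d)//B3LYP-D3(BJ)/def2-SVP in the gas phase. The pair on one functional gives a reaction energy of 3.5 kcal/mol in electronic energy between the separate, relaxed molecules of the two sides at M06-2X/6-311+G(d,p)//B3LYP-D3(BJ)/def2-SVP in the gas phase and a reaction energy of 3.3 kcal/mol in electronic energy between the separate, relaxed molecules of the two sides at M06-2X/def2-TZVP//B3LYP-D3(BJ)/def2-SVP in the gas phase, and the remaining level gives a reaction energy of 2.1 kcal/mol in electronic energy between the separate, relaxed molecules of the two sides at ωB97X-D/def2-TZVP//B3LYP-D3(BJ)/def2-SVP in the gas phase.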